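Which bonds change between the two structures of this step, and what does the calculation give for it? In the reactant `CO[C:3](=[O:9])[N-:7][N+:1]#[C:8]C[Si](C)(C)C`, C3 carries a methoxy group and a double bond to O9, and C8 carries a trimethylsilylmethyl group, whose methylene carbon stands between C8 and the silicon; the product is `CO[c:3]1[o:9][c:8](C[Si](C)(C)C)[n:1][n:7]1`. The step drawn here, read from left to right, is a ring closure of an N-acyl nitrile imine to a 1,3,4-oxadiazole. The ring closes through the carbonyl oxygen of the alkoxycarbonyl group on nitrogen, not through that group's alkoxy oxygen.

The reactant is an open chain that runs from O9 through C3, N7 and N1 to C8, with O9 and C8 at its two ends. N7 is drawn with a negative formal charge and N1 with a positive one, and these neighbouring charges cancel, leaving the reactant neutral overall. N1 is joined to C8 by a triple bond. The new bond on the product side is C8-O9, the one bond that forms, and no bond breaks as drawn. The product has a single ring of five atoms. With the ring written in localised bonds, C3-O9 drops to a single bond and N7-C3 rises to a double bond. C8-N1, a triple bond in the reactant, drops to a double bond. N7 and N1 carry no formal charge in the product, and O9 is bonded to both C3 and C8.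

The class is one in which one molecule becomes another; each reaction energy is the difference between the reactant and the product, each at its lowest located minimum: what the product side has, less what the reactant side has; everything here is at B3LYP-D3(BJ)/def2-SVP in the gas phase, the geometries and harmonic frequencies too. This step has an electronic reaction energy of -16.2 kcal/mol; with zero-point energy it stands at -14.9 kcal/mol: a correction of +1.3 kcal/mol. The correction is a change in zero-point energy, the energy that every vibration keeps even at absolute zero: as many molecules leave as entered, and what changes is how stiff the vibrations are. Class aside, over 14,077 computed steps in which one molecule becomes another, none larger than 26 non-hydrogen atoms, the correction has a median of 0.0 kcal/mol, and four in five lie between -0.9 kcal/mol and +1.8 kcal/mol; for a step whose class is not counted, that gives: the electronic reaction energy as it stands, margin 1.8 kcal/mol. Within the class, over 134 counted steps, the correction has its median at +1.6 kcal/mol; +1.5 kcal/mol to +1.9 kcal/mol holds four of five; the step told here stands under that range. The reaction energy with zero-point energy of a further step of this class is estimated by its electronic reaction energy plus 1.6 kcal/mol, the margin being 0.3 kcal/mol, that range's farthest reach from its median; a margin here is on the correction alone, not on the reaction energy's own accuracy. Worked on this step, the rule by the count of molecules keeps -16.2 kcal/mol; computed: -14.9 kcal/mol; 1.3 kcal/mol apart, inside the count's margin of 1.8 kcal/mol. By the class's median, -16.2 kcal/mol plus 1.6 kcal/mol, the estimate for this step is -14.6 kcal/mol: a gap of 0.3 kcal/mol to the computed -14.9 kcal/mol, inside the class's margin of 0.3 kcal/mol; the nearer estimate is the class's; since the class's margin is the longer side of the class's range, a step beyond the end nearer the median can still lie inside that margin. On the same geometries the more reliable ωB97M-V/def2-TZVP gives this step an electronic reaction energy of -25.2 kcal/mol.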